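A: The forecaster's first thought went to the ring in this step: `C(=O)([c:8]1[cH:3][cH:4][c:7]([O:11][C:6](C)(C)[CH:9]=[CH2:12])[c:2](c1)C(C)C)N1CCOCC1>>[C@@H:4]1([CH2:12][CH:9]=[C:6](C)C)[C:7](=[O:11])[C:2](=C[C:8](C(=O)N2CCOCC2)=[CH:3]1)C(C)C`.

B: What kind of step is that?

A: In kind, the step is a Claisen shift of an allyl aryl ether.

B: What can anyone read off the drawing?

A: C12-C4 forms and C6-O11 breaks. C9-C6 and O11-C7 rise to double bonds and C12-C9 turns into a single bond. C6 bears two methyl groups. C4 and C2 are both bonded to C7, and the isopropyl group stands on C2. The amide group stands on C8.

B: And that first thought about the ring?

A: The forecaster reasoned that the ring would lose its benzene character and become a cyclohexadienone. It thought this loss should be the main cost of the step.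

B: What did it weigh against that cost?

A: The forecaster reasoned that the tertiary carbon C6 should have a weakened bond to O11. It argued that C6 could carry partial positive charge in a dissociative transition state. It expected the more substituted double bond between C9 and C6 to help as well.

B: And the amide group?

A: The forecaster thought the amide group should have a small effect.

B: So what did it conclude about the barrier?

A: The forecaster concluded that the tertiary centre should lower the barrier.

B: What about the geometry?

A: The forecaster reasoned that C6-O11 should stretch further than in an unsubstituted case because of the tertiary centre. It thought that C12 should reach C4 late relative to the departure of O11. It expected C12-C4 to be long for that reason.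

B: What comes out of the calculation?

A: The neural network potential OrbMol v2 produced the energies and coordinates. Values are gas-phase electronic energy, counted from the path's first minimum. For this step the calculation gives a barrier that comes to 33.3 kcal/mol. The blind forecast of 30.0 kcal/mol for the barrier lay 3.3 kcal/mol too low. The path was followed from a single starting conformer.

B: And the product against the reactant?

A: The step has a reaction energy that comes to 7.7 kcal/mol from one end of the path to the other. Now to the bonds. Bond orders are Wiberg's, from GFN2-xTB.

B: What do the bonds at C7 show?

A: The calculation yields O11-C7 with a bond order of 1.45 at the saddle, C7-C4 with a bond order of 1.19 and C7-C2 with a bond order of 1.15.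

B: The rest of the ring?

A: There we have C4-C3 with a bond order of 1.28 and C3-C8 with a bond order of 1.53.

B: And the chain through C9?

A: It shows C9-C6 with a bond order of 1.40 and C12-C9 with a bond order of 1.49.

B: What of the two bonds drawn as forming and breaking?

A: Their values are C12-C4 with a bond order of 0.32 and C6-O11 with a bond order of 0.26.

B: Then the distances. What of the bond that forms?

A: The optimised structures have C12-C4 measuring 1.57 Å at the path's product end and C12-C4 measuring 2.19 Å in the transition state. The guess of 2.45 Å for C12-C4 was 0.26 Å too long.

B: And the bond that breaks?

A: Here the structures have C6-O11 at 1.45 Å at the path's reactant end and C6-O11 measuring 2.14 Å in the transition state. The forecast of 2.35 Å for C6-O11 ended up 0.21 Å too long. The potential imitates ωB97M-V in def2-TZVPD. The energy of the saddle point was lowered by three tenths of a kcal/mol, to match DFT on steps of this kind.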